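`C1C[C:2](=[O+:1][O-:3])C1.Fc1ccccc1C[SH:6]`

The first partner is built on a four-membered carbon ring. One ring carbon, C2, carries a double bond to O1, which bears a formal positive charge, and O1 is joined to the terminal O3, which bears a formal negative charge. C2 has two ring methylene groups as its neighbours and no hydrogen of its own. The second partner is a thiol: S6 holds H6 and a methylene group, and this methylene group stands on a benzene ring with a fluorine on the neighbouring ring carbon. The reaction as drawn is `C1C[C:2](=[O+:1][O-:3])C1.Fc1ccccc1C[SH:6]>>Fc1ccccc1C[S:6][C:2]1([O:1][OH:3])CCC1`. As drawn, from left to right, this step is an addition of the S-H bond of a single thiol molecule across a carbonyl oxide, computed in the gas phase.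

On the right-hand side, C2 carries S6 and O1 by single bonds, O1 remains joined to O3, and O3 carries the former H6. Two bonds form, C2-S6 and O3-H6, and one breaks, S6-H6. C2-O1 drops to a single bond. The benzene ring, its fluorine and the methylene group on S6 appear unchanged on both sides, as do the ring carbons next to C2. The formal charges on O1 and O3 are gone in the drawn product. The drawing leaves open where the transition state stands on the path, how high it lies, and how the changes in these bonds are arranged.

Following the path calls for two conventions. By bond order is meant the Wiberg bond order in the IAO basis. Unless the sentence names something else, read every energy as electronic energy at B3LYP-D3(BJ)/def2-SVP in the gas phase and every barrier as measured from the complex of the two partners.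

From the reactant end, the atoms to watch are C2, S6, O3 and H6. Once 1% of the stretch of the path in which the bonds change lies behind, the electronic energy at B3LYP-D3(BJ)/def2-SVP in the gas phase has come to 0.9 kcal/mol above the complex of the two partners; C2-S6 measures 2.90 Å (bond order 0.09), O3-H6 measures 1.79 Å (0.12), S6-H6 measures 1.39 Å (0.85). Which place on the path does the transition state take? The transition state comes at 20% of the stretch of the path in which the bonds change. Is that place early or late? Early or late is judged here by the bond orders: on average the three forming and breaking bonds have come 21% of their way at the transition state (early under 40%, late over 60%), which makes it early; the place on the way, in per cent of the stretch, is a second measure. How high does the path climb to that transition state? The calculation gives a 1.8 kcal/mol barrier at B3LYP-D3(BJ)/def2-SVP in the gas phase, in electronic energy, above the complex of the two partners. Beside it stands a 3.9 kcal/mol barrier at ωB97M-V/def2-TZVP//B3LYP-D3(BJ)/def2-SVP in the gas phase, in electronic energy, above the complex of the two partners.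

Do O3-H6 and S6-H6 change one after the other, or in step? Along the path O3-H6 and S6-H6 change together. At what place on the path is each of the three bonds half changed? O3-H6 is half changed at 27% of the stretch of the path in which the bonds change, S6-H6 is half changed at 28% of that stretch, and C2-S6 is half changed at 34% of that stretch. The path runs in one stage.

Next in view are C2-S6, O3-H6 and S6-H6 once again. Once 75% of the stretch of the path in which the bonds change lies behind, the electronic energy at B3LYP-D3(BJ)/def2-SVP in the gas phase has come to 21.9 kcal/mol below the complex of the two partners; C2-S6 measures 2.11 Å (bond order 0.81), O3-H6 measures 0.99 Å (0.76), S6-H6 measures 2.13 Å (0.13). From the point at 75% of that stretch the energy has 13.2 kcal/mol yet to fall to the minimum at the product end of the path. The step has a reaction energy of -35.1 kcal/mol at B3LYP-D3(BJ)/def2-SVP in the gas phase, in electronic energy, between the minima at the two ends of the path.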